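Compound P, `Cn1c2[c:1]([c:8](-[c:6]3[c:5](ccc[c:7]3[Cl:4])Cl)[cH:2]c1=O)[cH:3]c([C@](c1ccc(Cl)cc1)(c1n(C)cnc1)OC)cc2`, has a six-membered ring holding a carbonyl group and a methylated ring nitrogen, fused to a benzene ring, and C8 of the six-membered ring is joined by the single bond C8-C6 to a separate benzene ring. The fused benzene ring also carries a carbon bearing a methoxy group, a chlorinated benzene ring and a five-membered ring with two nitrogens, one of them methylated. OrbMol v2 (a neural network potential) yielded both geometries and energies. Around C8-C6 of compound P, C1 belongs to a fused ring, C2 bears a hydrogen, C5 bears a chlorine and C7 bears a chlorine.

Compound Q, `C1[C@@H](CNC)O[c:9]2[c:11](-[c:14]3[c:15](Cl)ccc[c:12]3[Cl:13])[cH:16]c(F)cc12`, has a benzene ring fused to a five-membered ring containing oxygen, and C11 of that benzene ring is bonded to C14 of a separate benzene ring. The oxygen ring carries a methylaminomethyl chain, and the fused benzene ring carries a fluorine. Next to the axis of compound Q, C9 belongs to a fused ring, C16 bears a hydrogen, C12 bears a chlorine and C15 bears a chlorine.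

Compound R, `CC(C)c1[nH:17][n:24]([c:23]2[n:18]c(Cc3ccc(OCCO)cc3)nc(c1-2)=O)-[c:22]1[c:20](ccc[c:21]1[Cl:19])Cl`, has a five-membered ring containing the bonded nitrogens N24 and N17, fused to a six-membered ring with a carbonyl group and the nitrogen N18. N24 is bonded to C22 of a benzene ring. The five-membered ring carries an isopropyl group, and the six-membered ring carries a benzyl group with a hydroxyethoxy chain. Around N24-C22 of compound R, C20 bears a chlorine, C21 bears a chlorine, C23 belongs to a fused ring and N17 bears a hydrogen.

The ring on one side of the axis is the same in all three, and the partner changes: a six-membered ring in compound P and compound Q, and a five-membered ring in compound R, where the axis starts at nitrogen. In each the step is a rotation about the bond linking two aromatic rings, through the flat form. On the way over, one pair of atoms meets on each edge of the axis.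

In the flat form of compound P C1 lines up with C7, and C2 with C5. The angle between the two ring planes of compound P reads 21° in the transition structure, against about 85° at the start and about 80° at the end. At the saddle point, where C1 of compound P meets C7, H3···Cl4 is down to 2.37 Å. Going through the plane brings C12 of compound Q past C16 and C15 past C9. At the saddle point the angle between the two ring planes of compound Q comes to 7°; it is about 75° at the start and about 70° at the end. On the edge where C12 of compound Q faces C16, the closest contact at the saddle point is Cl13···H16 at 2.24 Å. Going through the plane brings C23 of compound R past C21 and N17 past C20. The twist about N24-C22 of compound R moves from about 70° through 18° in the transition state to about 75°. At the transition state, where C23 of compound R meets C21, N18···Cl19 is down to 2.79 Å.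

How do the barriers rank across the three molecules? Energies are gas-phase electronic energy, measured from the starting form. The calculation places a saddle point 39.9 kcal/mol above the start for compound P. Each barrier comes from one starting conformer only. The same treatment gives a 32.7 kcal/mol barrier for compound Q and a climb of 27.3 kcal/mol to the saddle point for compound R. The end minus the start of compound P is 0.1 kcal/mol, too little to call one the lower. The potential was trained to match ωB97M-V in def2-TZVPD. The second minimum of compound Q sits 1.1 kcal/mol above the first. A single saddle point was located for each molecule, and others may exist. End minus start of compound R comes to 0.6 kcal/mol, and the two count as level. The molecules differ in more than the groups next to the axis. Taken together, these three climbs answer the question. Ranked by rising barrier: compound R, compound Q, compound P.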